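`CC(C)(CC#N)[C:7]#[CH:8].C[BH:6]C>>CC(C)(CC#N)[C:7](=[CH2:8])[B:6](C)C`

`CC(C)(F)[C:7]#[CH:8].C[BH:6]C>>CC(C)(F)[C:7](=[CH2:8])[B:6](C)C`

Read from left to right, both reactions drawn here are of one class: each is a hydroboration of an alkyne by a free monomeric borane, boron and hydrogen adding to one side over four centres.

The single change between the two structures is one substituent on the carbon beside the alkyne: the cyanomethyl member carries a methylene with a cyano group there, and the fluoro member carries a fluorine atom. That carbon also holds two methyl groups and is bonded to C7, the inner carbon of a terminal alkyne. So the changed group stands next to a reacting atom, and on no atom that gains or loses a bond itself. C8, the outer alkyne carbon, holds one hydrogen. The partner in both reactions is dimethylborane: a boron atom, B6, with two methyl groups and one hydrogen, H6. Two bonds form, C7-B6 and C8-H6, and one breaks, B6-H6. C7-C8, a triple bond in the alkyne, is a double bond in the product. The cyano triple bond and the carbon-fluorine bond appear unchanged on both sides of the arrow. Each product is an alkenylborane with a terminal methylene at C8, and C7 holds the boron and the substituted carbon.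

Either member's barrier starts from the separated molecules; the energies at both levels rest on the geometries optimised at B3LYP-D3(BJ)/def2-SVP; no lower barrier is named where the two lie within 1.0 kcal/mol; every barrier below is an electronic energy in the gas phase.

The cyanomethyl member's barrier stands at 3.8 kcal/mol and the fluoro member's at 2.6 kcal/mol at M06-2X/def2-TZVP; the fluoro member's is the lower by 1.2 kcal/mol.

The cyanomethyl member comes to a barrier of 3.3 kcal/mol at ωB97M-V/def2-TZVP, the fluoro member to one of 2.4 kcal/mol; the gap, 0.9 kcal/mol, is too close to call.

Between M06-2X/def2-TZVP and ωB97M-V/def2-TZVP the two barriers move by -0.5 kcal/mol (the cyanomethyl member) and -0.2 kcal/mol (the fluoro member); the fluoro member's barrier less the cyanomethyl member's makes a gap of -1.2 kcal/mol before the change and of -0.9 kcal/mol after, a move of 0.3 kcal/mol.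

Across 44 counted pairs of 38 reactions in this class, the same change of level moves a barrier by 0.3 kcal/mol in the median and a pair's gap by 0.2 kcal/mol, sizes without sign; eight of ten gaps move by 0.4 kcal/mol or less; of the 26 pairs whose gap is called at M06-2X/def2-TZVP, the order at ωB97M-V/def2-TZVP is the same in 23, the reverse in none and too close to call in 3; the count takes in this pair too.

For a further pair of this class, the gap at M06-2X/def2-TZVP carries over to ωB97M-V/def2-TZVP as it is, within 0.4 kcal/mol in eight cases of ten; a single barrier moves further, though by less than twice as much: 0.3 kcal/mol in the median against 0.2 kcal/mol; how true either level is lies outside these numbers.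

Here the gap moves by 0.3 kcal/mol, which is within the allowance of 0.4 kcal/mol; the fluoro member has the lower barrier at M06-2X/def2-TZVP; at ωB97M-V/def2-TZVP the two are too close to call.

How often such an estimate holds was counted on some computed cases of the class; for further cases it may hold less often.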